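`C[N+:5](=[CH2:6])[C-:3](C#N)[CH:2]=[O:1]>>C[N:5]1[CH2:6][O:1][CH:2]=[C:3]1C#N`

`CC(C)(C)[C:2]([C-:3](C#N)[N+:5](C)=[CH2:6])=[O:1]>>CC(C)(C)[C:2]1=[C:3](C#N)[N:5](C)[CH2:6][O:1]1`

Each of the two reactions drawn here, read from left to right, is a ring closure of an acyl azomethine ylide to a 4-oxazoline.

The hydrogen member and the tert-butyl member share one reacting frame. N5 carries a formal positive charge, a methyl group and a double bond to the methylene carbon C6; its other neighbour, C3, carries a formal negative charge and a cyano group and is bonded to the carbonyl carbon C2, whose oxygen is O1. In both reactions one bond forms, C6-O1, and no bond breaks, so the chain O1, C2, C3, N5, C6 closes into a ring. In the same step N5-C6 drops to a single bond, C2-O1 drops to a single bond, and C3-C2 rises to a double bond. The formal charges on N5 and C3 disappear. The one group that is changed sits on C2: a hydrogen atom in the hydrogen member, and a tert-butyl group, bound through its central carbon, in the tert-butyl member. C2 is itself a reacting atom: it belongs to C3-C2 and C2-O1, and it stands next to O1, one end of the new bond. The products are five-membered rings in which C6 links O1 and N5, with the cyano group on C3, the methyl group on N5 and the changed group on C2.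

No lower barrier is named where the two lie within 1.0 kcal/mol; the numbers compared are barriers at B3LYP-D3(BJ)/def2-SVP in the gas phase; a barrier means, for both members, the height above the reactant at its lowest located minimum; each structure is optimised at B3LYP-D3(BJ)/def2-SVP, and the harmonic frequencies are computed on it at the same level; the zero-point-corrected energy is the electronic energy plus the zero-point energy of the harmonic vibrations.

The barriers in electronic energy are 11.1 kcal/mol for the hydrogen member and 8.3 kcal/mol for the tert-butyl member: the tert-butyl member has the lower barrier, by 2.8 kcal/mol.

In the zero-point-corrected energy one finds a barrier of 11.0 kcal/mol for the hydrogen member and of 8.1 kcal/mol for the tert-butyl member; between the two lies a gap of 2.9 kcal/mol, the tert-butyl member being the lower.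

With the change of the kind of energy the hydrogen member's barrier moves by -0.1 kcal/mol and the tert-butyl member's by -0.2 kcal/mol: the gap (the tert-butyl member's barrier less the hydrogen member's) goes from -2.8 kcal/mol to -2.9 kcal/mol and so moves by 0.1 kcal/mol.

With 30 pairs of 33 reactions of this class counted, a gap moves by 0.1 kcal/mol in the median where a barrier moves by 0.2 kcal/mol (sizes alone), and by 0.1 kcal/mol or less in eight pairs of ten; 16 of the pairs have a gap that is called in electronic energy: in the zero-point-corrected energy the order is kept in 16 of these, turned round in none and too close to call in none; the class's count takes in this pair too.

Turning to a further pair of the class, what the gap is in electronic energy serves as the estimate in the zero-point-corrected energy, and eight of ten stay within 0.1 kcal/mol of that; a single barrier is another matter: its median move, 0.2 kcal/mol, is at least twice the gap's, 0.1 kcal/mol; the 0.1 kcal/mol comes from the spread of the gaps' moves and says nothing of the error of the harmonic treatment.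

This pair's own move of the gap, 0.1 kcal/mol, lies within the 0.1 kcal/mol that covers eight cases of ten; the tert-butyl member has the lower barrier in electronic energy and in the zero-point-corrected energy alike: the order holds.

How often such an estimate holds was counted on some computed cases of the class; for further cases it may hold less often.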